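`O=C/[C:1](=[N:2]/[H])[O:4][CH:9]=[O:6]`

Question: what does replacing the methyl group on C1 by a formyl group do to the barrier of this fragmentation, and what differs at the two transition states?

Start from the structures as drawn. The formyl member is `O=C/[C:1](=[N:2]/[H])[O:4][CH:9]=[O:6]`, the methyl member `C/[C:1](=[N:2]/[H])[O:4][CH:9]=[O:6]`. In both, C1 is doubly bonded to N2, which carries H2, and singly bonded to O4, which carries the formate carbon C9 with its carbonyl oxygen O6. The reaction `O=C/[C:1](=[N:2]/[H])[O:4][CH:9]=[O:6]>>O=C[C:1]#[N:2].[OH:6][CH:9]=[O:4]` needs three events: O6-H2 forms, N2-H2 breaks, C1-O4 breaks. The reacting atoms close a ring of six atoms at the transition state. The group that varies sits directly on C1, an atom that gives up a bond, and next to N2.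

From the structures alone the forecaster reasoned that the formyl group would pull electrons away from the imidate. It expected H2 to become more acidic, which should ease its transfer to O6. The forecaster thought that the bond from C1 to O4 would be weaker and more polarized with the formyl group. It also expected the growing nitrile to be stabilized by conjugation with the formyl group. The methyl group was thought to act against the fragmentation on both counts. The formyl member should therefore react more easily, by a moderate margin.

Now the energies: barriers are counted from the minimum at the reactant end of the path; unless something else is named they are given in electronic energy, in the gas phase, at ωB97M-V/def2-TZVP//B3LYP-D3(BJ)/def2-SVP. On the two barriers, the blind forecast that the formyl member would have the lower barrier does not hold: the barrier in electronic energy above the minimum at the reactant end of the path at ωB97M-V/def2-TZVP//B3LYP-D3(BJ)/def2-SVP in the gas phase for the formyl member, 28.7 kcal/mol, is higher than that for the methyl member, 22.9 kcal/mol. The calculation gives the size of the effect directly: the barrier in electronic energy above the minimum at the reactant end of the path at ωB97M-V/def2-TZVP//B3LYP-D3(BJ)/def2-SVP in the gas phase of the formyl member lies 5.8 kcal/mol above that of the methyl member. On the margin, the blind forecast of 2.0 kcal/mol for the gap by which the formyl member would lie below the other, both barriers taken in electronic energy above the minimum at the reactant end of the path at ωB97M-V/def2-TZVP//B3LYP-D3(BJ)/def2-SVP in the gas phase, came out 7.8 kcal/mol too large.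

The group stands on C1. C1-O4 is the bond to ask about at once, and the calculation finds that C1-O4 at the transition state of the formyl member, 1.78 Å, is shorter than that bond at the transition state of the methyl member, 1.92 Å. For what follows, by bond order is meant the Wiberg bond order in the IAO basis, by charge the IAO charge, at B3LYP-D3(BJ)/def2-SVP. At the ends of that bond, the charge on C1 at the transition state of the methyl member, 0.32 e, is more positive than that at the transition state of the formyl member, 0.21 e, and the charge on O4 at the transition state of the methyl member, -0.47 e, is more negative than that at the transition state of the formyl member, -0.38 e. The forecast that C1-O4 would be weaker and more polarized with the formyl group does not hold at the transition state. Within the methyl member, C1-O4 is further along than O6-H2 at the transition state of the methyl member, and at the transition state of the methyl member, N2-H2 is less advanced than C1-O4. In the other transition state, at the transition state of the formyl member, O6-H2, N2-H2 and C1-O4 are about equally far along.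

Next the receiving end of the hydrogen transfer, where the calculation finds that O6-H2 at the transition state of the formyl member, 1.18 Å, is shorter than that bond at the transition state of the methyl member, 1.32 Å. Beyond these differences, the two members are about the same in the charge on H2 and the charge on N2, all at the transition state. As for where the step ends, the reaction energy in electronic energy between the minima at the two ends of the path at ωB97M-V/def2-TZVP//B3LYP-D3(BJ)/def2-SVP in the gas phase for the formyl member, 1.4 kcal/mol, is higher than that for the methyl member, -6.4 kcal/mol.

And the N2-H2 distance at the transition state?

In this pair the lower barrier in electronic energy above the minimum at the reactant end of the path at ωB97M-V/def2-TZVP//B3LYP-D3(BJ)/def2-SVP in the gas phase goes with the shorter N2-H2 distance at the transition state.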